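Look at the reacting atoms in this drawing and ask what sits on each of them: `[CH:4]#[N+:8][O-:3].COC(=O)[C:9](F)=[CH2:1]>>COC(=O)[C@:9]1(F)[CH:4]=[N:8][O:3][CH2:1]1`. As drawn, from left to right, this step is a 1,3-dipolar cycloaddition of a nitrile oxide to an alkene.

What do you find on the left? The nitrile oxide `[CH:4]#[N+:8][O-:3]` is a chain of C4, N8 and O3: C4 carries one hydrogen and a triple bond to N8, N8 bears a formal positive charge, and O3 bears a formal negative charge. And the alkene `[CH2:1]=[C:9](F)C(=O)OC`? Its C9 carries a fluorine and a methyl ester group, and a double bond joins C9 to C1, a methylene end with two hydrogens.

Which bonds must change? Two new bonds form: C4-C9 joins the nitrile oxide's carbon to the substituted alkene carbon, and O3-C1 joins its oxygen to the methylene end. C9-C1 drops to a single bond. C4-N8, drawn triple on the left, is drawn double on the right, and the formal charges on N8 and O3 are gone.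

What do you get? The product `COC(=O)[C@:9]1(F)[CH:4]=[N:8][O:3][CH2:1]1` has a ring running through C9, C4, N8, O3 and C1. Its C9 bears four different substituents, the fluorine, the ester group, C4 and C1, and is drawn with one configuration.

No structure was relaxed in a solvent model: each such model acts on the gas-phase geometries as they are; barriers are heights above the separated molecules; the level is B3LYP-D3(BJ)/def2-SVP throughout, and the kind of energy is electronic. For this step a barrier of 12.6 kcal/mol in the gas phase stands beside one of 13.4 kcal/mol in a conductor-like polarizable continuum model of toluene; that makes a shift of +0.8 kcal/mol. Among the steps counted for the class, 1,540 in all, the barrier shifts by a median of +0.9 kcal/mol, in eight of ten steps by +0.5 kcal/mol to +1.5 kcal/mol; this step, itself counted, lies within that span. With a further step of the class in view, the class's rule gives that step's barrier in the conductor-like model of toluene as the one in the gas phase plus 0.9 kcal/mol, plus or minus 0.6 kcal/mol, the span's greatest distance from the median; the margin tells how well the one medium's barrier can stand in for the other's, nothing on the continuum model's accuracy; with 0.6 kcal/mol of margin on 0.9 kcal/mol, eight cases of ten share the sign of the shift, while its size runs from +0.5 kcal/mol to +1.5 kcal/mol. With this step's own numbers the rule reads 12.6 kcal/mol plus 0.9 kcal/mol, or 13.5 kcal/mol; computed in the conductor-like model of toluene, the barrier is 13.4 kcal/mol, so that 0.1 kcal/mol lies between the two, inside the margin; without the 0.9 kcal/mol of the rule the gap is 0.8 kcal/mol.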